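`COC(=O)[N-:1][N+:3](C)=[CH2:4].Fc1cccc([C:9]#[CH:8])c1>>COC(=O)[N:1]1[N:3](C)[CH2:4][CH:8]=[C:9]1c1cccc(F)c1`

`C[N+:3](=[CH2:4])[N-:1]C(=O)C(F)(F)F.Fc1cccc([C:9]#[CH:8])c1>>C[N:3]1[CH2:4][CH:8]=[C:9](c2cccc(F)c2)[N:1]1C(=O)C(F)(F)F`

Each of the two reactions drawn here, read from left to right, is a 1,3-dipolar cycloaddition of an azomethine imine to an alkyne.

Same in both the methoxy member and the trifluoromethyl member: the alkyne. It has an aryl ring with a fluorine meta to the triple bond, and that ring carries C9, which is triple-bonded to the terminal carbon C8 with its hydrogen. Also the same: the core of the azomethine imine. N3 has a methyl group and a positive formal charge and is double-bonded to the methylene carbon C4. N3 is singly bonded to N1, which has the negative formal charge.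

Bond changes, identical in both: two bonds form, C4-C8 and N1-C9. Nothing breaks as drawn. C4-N3 drops to a single bond, and C8-C9, a triple bond in the alkyne, stands as a double bond in the product.

The one changed group: N1 bears a carbonyl carbon in both members, and that carbon bears a methoxy group in the methoxy member and a trifluoromethyl group in the trifluoromethyl member. N1 gains a bond. The carbonyl carbon is next to it, with no drawn bond change of its own. The changed group stands one atom beyond that, on no reacting atom.

Products: each is a neutral five-membered ring of N1, N3, C4, C8 and C9, with the two nitrogens adjacent. N3 keeps its methyl group, N1 its carbonyl substituent, C4 is the ring methylene, and C9 carries the aryl ring.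

No lower barrier is named where the two lie within 1.0 kcal/mol; one set of geometries, from B3LYP-D3(BJ)/def2-SVP, serves both levels; every barrier below is an electronic energy in the gas phase; both members' barriers are counted from the separated molecules.

At M06-2X/def2-TZVP one finds a barrier of 7.7 kcal/mol for the methoxy member and of 13.2 kcal/mol for the trifluoromethyl member; the methoxy member's is the lower by 5.5 kcal/mol.

The methoxy member's barrier stands at 6.3 kcal/mol and the trifluoromethyl member's at 12.3 kcal/mol at ωB97M-V/def2-TZVP: the two lie 6.0 kcal/mol apart, and the methoxy member has the lower barrier.

With the change of level the methoxy member's barrier moves by -1.4 kcal/mol and the trifluoromethyl member's by -0.9 kcal/mol; the trifluoromethyl member's barrier less the methoxy member's makes a gap of +5.5 kcal/mol before the change and of +6.0 kcal/mol after, a move of 0.5 kcal/mol.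

Taking the counted pairs of the class together, 259 pairs of 252 reactions, the sizes of the moves have these medians: 1.0 kcal/mol for a barrier, 0.2 kcal/mol for a gap; for eight of ten gaps the move is 0.4 kcal/mol or less; the order that is called at M06-2X/def2-TZVP, in 197 pairs, stands at ωB97M-V/def2-TZVP in 196, is turned round in none and is too close to call in 1; this pair is one of those counted.

Turning to a further pair of the class, the gap at ωB97M-V/def2-TZVP is estimated as the gap at M06-2X/def2-TZVP, plus or minus 0.4 kcal/mol in eight cases of ten; a single barrier is another matter: its median move, 1.0 kcal/mol, is at least twice the gap's, 0.2 kcal/mol; none of these numbers says how accurate either level is.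

The gap of this pair moves by 0.5 kcal/mol, which lies beyond the 0.4 kcal/mol that covers eight cases of ten; and the order stands: the lower barrier is the methoxy member's at M06-2X/def2-TZVP and at ωB97M-V/def2-TZVP.

How often such an estimate holds was counted on some computed cases of the class; for further cases it may hold less often.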